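Notes to self on `O[CH:2]1O[C:1](=[O:5])C[CH:7]1[OH:6]>>O[CH:2]1O[C:1]1(C[CH:7]=[O:6])[OH:5]`. Start from the drawing. The reactant `[O:5]=[C:1]1C[CH:7]([OH:6])[CH:2](O)O1` is a five-membered ring holding one ring oxygen. C1 is the carbonyl carbon of that ring, double-bonded to O5 and attached to the ring oxygen. C2 sits on the other side of the ring oxygen and carries a hydroxyl group of its own. C7 is the neighbour of C2 and bears the hydroxyl group O6-H6. A methylene group links C7 back to C1.

In the product `[O:6]=[CH:7]C[C:1]1([OH:5])O[CH:2]1O` the ring has three members: C1, C2 and the old ring oxygen. To get there, C1-C2 forms and C2-C7 breaks. The hydrogen H6 changes owner: O6-H6 breaks and O5-H6 forms. As drawn, C7-O6 rises to a double bond, giving an aldehyde at the end of the side chain, and C1-O5 drops to a single bond, leaving a hydroxyl group on C1. At the saddle point the reacting atoms form a ring of six atoms.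

The saddle point and the minima on both sides of it were optimised at B3LYP-D3(BJ)/def2-SVP; the other levels are single points on those geometries. Questions to keep open: how high is the barrier of this step, and what happens to the number when the level is exchanged?

Convention for what comes next: barriers are counted from the minimum at the reactant end of the path; unless something else is named they are given in electronic energy, in the gas phase, at B3LYP-D3(BJ)/def2-SVP.

Shifts come before the barriers. Leaving out the dispersion correction while keeping the basis set: in electronic energy in the gas phase, the change from B3LYP-D3(BJ)/def2-SVP to B3LYP/def2-SVP//B3LYP-D3(BJ)/def2-SVP moves the barrier, counted from the minimum at the reactant end of the path, by 0.2 kcal/mol, which counts as about the same. Then the third level: in electronic energy in the gas phase, the change from B3LYP-D3(BJ)/def2-SVP to ωB97M-V/def2-TZVP//B3LYP-D3(BJ)/def2-SVP raises the barrier, counted from the minimum at the reactant end of the path, by 4.8 kcal/mol.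

Now the barriers themselves, same order of levels. The geometry's own level yields an 81.9 kcal/mol barrier in electronic energy above the minimum at the reactant end of the path at B3LYP-D3(BJ)/def2-SVP in the gas phase. The next entry is an 82.1 kcal/mol barrier in electronic energy above the minimum at the reactant end of the path at B3LYP/def2-SVP//B3LYP-D3(BJ)/def2-SVP in the gas phase. The third single point comes out as an 86.7 kcal/mol barrier in electronic energy above the minimum at the reactant end of the path at ωB97M-V/def2-TZVP//B3LYP-D3(BJ)/def2-SVP in the gas phase.

How does the product end of the path stand against the reactant end? For the geometry's own level the calculation finds a 35.6 kcal/mol reaction energy in electronic energy between the minima at the two ends of the path at B3LYP-D3(BJ)/def2-SVP in the gas phase. Beside it stands a 34.6 kcal/mol reaction energy in electronic energy between the minima at the two ends of the path at B3LYP/def2-SVP//B3LYP-D3(BJ)/def2-SVP in the gas phase. The remaining value is a 37.0 kcal/mol reaction energy in electronic energy between the minima at the two ends of the path at ωB97M-V/def2-TZVP//B3LYP-D3(BJ)/def2-SVP in the gas phase.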